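`CC/[CH:4]=[CH:3]/[CH:7]=[CH2:6].O=C[CH:5]=[CH2:9]`

Two new bonds have to be made here: C6-C9 forms and C4-C5 forms. No bond is lost outright. Inside the diene `CC/[CH:4]=[CH:3]/[CH:7]=[CH2:6]`, C6-C7 drops to a single bond and C3-C4 drops to a single bond, while C7-C3 rises to a double bond. In the partner `O=C[CH:5]=[CH2:9]`, C9-C5 drops to a single bond. C4 carries the ethyl group and C5 carries the aldehyde group, so in the product `CC[C@@H:4]1[CH:3]=[CH:7][CH2:6][CH2:9][C@H:5]1C=O` these two groups end up on neighbouring ring carbons, and both carbons become stereocentres.

At the saddle point the reacting atoms form a ring of six atoms. The diene is s-cis there, and the approach is exo. The saddle point and the minima on both sides were optimised at B3LYP-D3(BJ)/def2-SVP in the gas phase; each of the other levels is a single point on those structures.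

As someone who makes compounds and reads such papers from the outside, I have plain questions. How high is the barrier for this step? How different is the number when another level is named beside it? And what does each level say about the energy given out on ring closure?

A word on bookkeeping comes before any number: energies are given in electronic energy at B3LYP-D3(BJ)/def2-SVP in the gas phase, unless something else is named, and a barrier is counted from the separated molecules. For the geometry's own level the result is a barrier of 9.7 kcal/mol in electronic energy above the separated molecules at B3LYP-D3(BJ)/def2-SVP in the gas phase. Next in the row of levels stands a barrier of 7.8 kcal/mol in electronic energy above the separated molecules at PBE0-D3(BJ)/def2-SVP//B3LYP-D3(BJ)/def2-SVP in the gas phase. Then there is a barrier of 14.4 kcal/mol in electronic energy above the separated molecules at M06-2X/6-311+G(d,p)//B3LYP-D3(BJ)/def2-SVP in the gas phase. The fourth entry is a barrier of 16.9 kcal/mol in electronic energy above the separated molecules at ωB97X-D/def2-TZVP//B3LYP-D3(BJ)/def2-SVP in the gas phase.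

Now the reaction energies, in the same order of levels. The calculation finds a reaction energy in electronic energy between the separate, relaxed molecules of the two sides at B3LYP-D3(BJ)/def2-SVP in the gas phase that comes to -42.3 kcal/mol. The second level has a reaction energy in electronic energy between the separate, relaxed molecules of the two sides at PBE0-D3(BJ)/def2-SVP//B3LYP-D3(BJ)/def2-SVP in the gas phase that comes to -52.5 kcal/mol. The third comes with a reaction energy in electronic energy between the separate, relaxed molecules of the two sides at M06-2X/6-311+G(d,p)//B3LYP-D3(BJ)/def2-SVP in the gas phase that comes to -43.7 kcal/mol. The fourth has a reaction energy in electronic energy between the separate, relaxed molecules of the two sides at ωB97X-D/def2-TZVP//B3LYP-D3(BJ)/def2-SVP in the gas phase that comes to -42.7 kcal/mol.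

What remains is the distance of each barrier from that of the geometry's own level, again level by level. In electronic energy in the gas phase, the change from B3LYP-D3(BJ)/def2-SVP to PBE0-D3(BJ)/def2-SVP//B3LYP-D3(BJ)/def2-SVP lowers the barrier, counted from the separated molecules, by 1.9 kcal/mol. In electronic energy in the gas phase, the change from B3LYP-D3(BJ)/def2-SVP to M06-2X/6-311+G(d,p)//B3LYP-D3(BJ)/def2-SVP raises the barrier, counted from the separated molecules, by 4.7 kcal/mol. In electronic energy in the gas phase, the change from B3LYP-D3(BJ)/def2-SVP to ωB97X-D/def2-TZVP//B3LYP-D3(BJ)/def2-SVP raises the barrier, counted from the separated molecules, by 7.2 kcal/mol.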